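How high is the barrier of the step `C[C@@H:1]1[CH:2]=[C:9](C2OCCO2)[CH2:4][S:3]1(=O)=O>>C/[CH:1]=[CH:2]\[C:9](C1OCCO1)=[CH2:4].O=[S:3]=O`, and how far does the answer depend on the kind of calculation?

Two bonds have to break, C1-S3 and C4-S3, and what has to be made is double-bond character in C1-C2 and C9-C4. The step drawn here, read from left to right, is a cheletropic loss of sulfur dioxide from a 3-sulfolene to a diene. Let us go through the reactant as drawn. It holds a five-membered ring of S3, C1, C2, C9 and C4. S3 stands between C1 and C4 and carries two oxygens, each doubly bonded to it. C1 is a stereocentre: besides S3 and C2 it bears a methyl group and a hydrogen. C2 bears one hydrogen and is joined to C9 by the double bond of the ring. C9 carries a cyclic acetal, a second five-membered ring whose carbon is attached to C9 and to two oxygens, with a two-carbon bridge linking those oxygens. C4 is a methylene group with two hydrogens. None of the bonds of the acetal ring changes in this step.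

S3 leaves with both of its oxygens as free sulfur dioxide, and the ring that held it is gone. C2-C9 drops to a single bond. What is new in the open-chain diene is a pair of double bonds joined through C2-C9: C1 now bears the methyl group and one hydrogen, with the methyl group drawn on the same side of C1-C2 as C9, and C4 is a methylene end on C9, which still carries the acetal.

Electronic energies in the gas phase, barriers from the reactant at its lowest located minimum; both levels on geometries from B3LYP-D3(BJ)/def2-SVP. 21.0 kcal/mol at B3LYP-D3(BJ)/def2-SVP, 27.1 kcal/mol at B3LYP-D3(BJ)/def2-TZVP: this step's barrier moves by +6.1 kcal/mol between the two. For that change the class's median is +5.2 kcal/mol over 477 steps computed alike; eight of ten lie between +3.7 kcal/mol and +6.3 kcal/mol; this step lies inside that span. Add the class's median to a barrier at B3LYP-D3(BJ)/def2-SVP: in eight of ten or more of these steps the sum lay within 1.5 kcal/mol of the barrier at B3LYP-D3(BJ)/def2-TZVP; on a next step of the class allow for as much. Tried on this step: 26.2 kcal/mol expected, 27.1 kcal/mol found at B3LYP-D3(BJ)/def2-TZVP: off by 0.9 kcal/mol, inside the allowance. This step's barrier is better taken from ωB97M-V/def2-TZVP, which on the same geometries gives 36.8 kcal/mol.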